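`C[C:9]([O:4][C@H:3](c1ccc(C#N)cc1)[CH:7]=[CH2:8])=[CH2:5]`

On C3 of `[CH2:8]=[CH:7][C@H:3]([O:4][C:9](=[CH2:5])C)c1ccc(C#N)cc1` sit a 4-cyanophenyl group, O4 and a vinyl group made of C7 and C8. O4 is bonded to C9, which bears a methyl group and the methylene end C5. In `[CH2:8]=[CH:7][C@@H:3](OCC)[O:4][C:9](=[CH2:5])C` the same frame carries an ethoxy group on C3 in place of the aryl group. That is the one change.

The rearrangement is the same in both, drawn for the 4-cyanophenyl member as `C[C:9]([O:4][C@H:3](c1ccc(C#N)cc1)[CH:7]=[CH2:8])=[CH2:5]>>C[C:9](=[O:4])[CH2:5][CH2:8]/[CH:7]=[CH:3]\c1ccc(C#N)cc1` and for the ethoxy member as `CCO[C@H:3]([CH:7]=[CH2:8])[O:4][C:9](C)=[CH2:5]>>CCO/[CH:3]=[CH:7]\[CH2:8][CH2:5][C:9](C)=[O:4]`. C5-C8 forms and O4-C3 breaks. C9-O4 and C3-C7 each rise to a double bond, while C5-C9 and C7-C8 each drop to a single bond. The varied group thus stands directly on an atom that loses a bond. At the transition state of each member the reacting atoms form a ring of six atoms, in a boat shape.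

What should this change do to the barrier? The forecaster reasoned that the breaking of O4-C3 would run ahead of the forming of C5-C8 and leave C3 with partial positive character. Anything on C3 able to stabilise that charge should ease the step. It expected the ethoxy group to do this through lone pair donation into the emptying orbital at C3. The forecaster thought that the cyano group would draw electrons from the ring and disfavour positive charge at C3. It judged that the acetal reactant's own stabilisation would cancel part of this advantage, but that the effect at the transition state would outweigh it. The forecaster expected the ethoxy member to have the lower barrier, and it guessed a size for the gap.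

Unless something else is named, barriers are counted from the reactant at its lowest located minimum and given in electronic energy, in the gas phase, at ωB97M-V/def2-TZVP//B3LYP-D3(BJ)/def2-SVP. For the barriers of the two members, the blind forecast that the ethoxy member would have the lower barrier holds: the barrier in electronic energy above the reactant at its lowest located minimum at ωB97M-V/def2-TZVP//B3LYP-D3(BJ)/def2-SVP in the gas phase for the 4-cyanophenyl member, 35.3 kcal/mol, is higher than that for the ethoxy member, 30.1 kcal/mol. In the calculation, the barrier in electronic energy above the reactant at its lowest located minimum at ωB97M-V/def2-TZVP//B3LYP-D3(BJ)/def2-SVP in the gas phase of the ethoxy member lies 5.2 kcal/mol below that of the 4-cyanophenyl member. The blind forecast of 2.5 kcal/mol for the gap by which the ethoxy member would lie below the other, both barriers taken in electronic energy above the reactant at its lowest located minimum at ωB97M-V/def2-TZVP//B3LYP-D3(BJ)/def2-SVP in the gas phase, came out 2.7 kcal/mol too small.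

How do the two bonds stand at each transition state? Charges are IAO charges and bond orders are Wiberg bond orders in the IAO basis, at B3LYP-D3(BJ)/def2-SVP. The varied group stands on C3, at one end of O4-C3. The question is how far that bond has come against C5-C8. O4-C3 is further along than C5-C8 at the transition state of the 4-cyanophenyl member, and at the transition state of the ethoxy member, O4-C3 is further along than C5-C8. The two members are about the same in the mean share of their change in bond order that the two forming and breaking bonds have made and the charge on C8, all at the transition state. As for how evenly the bonds change, the synchronicity at the transition state of the ethoxy member, 0.55, is smaller than that at the transition state of the 4-cyanophenyl member, 0.62. The transition state is central in both members.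

Where does each step end? The reaction energy in electronic energy between the reactant and the product, each at its lowest located minimum at ωB97M-V/def2-TZVP//B3LYP-D3(BJ)/def2-SVP in the gas phase for the ethoxy member, -18.6 kcal/mol, is higher than that for the 4-cyanophenyl member, -20.9 kcal/mol.

That leaves the charges on the reacting atoms, taken around the ring. On C3, the atom that carries the varied group, the charge on C3 at the transition state of the 4-cyanophenyl member, 0.01 e, is more negative than that at the transition state of the ethoxy member, 0.21 e. At the other end of the ring, the charge on C5 at the transition state of the 4-cyanophenyl member, -0.33 e, is more positive than that at the transition state of the ethoxy member, -0.37 e. On the oxygen, the charge on O4 at the transition state of the ethoxy member, -0.50 e, is more negative than that at the transition state of the 4-cyanophenyl member, -0.45 e.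

Does the charge on O4 at the transition state go along with the barrier in this pair?

In this pair the lower barrier in electronic energy above the reactant at its lowest located minimum at ωB97M-V/def2-TZVP//B3LYP-D3(BJ)/def2-SVP in the gas phase goes with the more negative charge on O4 at the transition state.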